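`[c:10]1(ccc[cH:11][c:7]1-[c:2]1[n:1]c(NCCNc2ccc(c(n2)N)[N+]([O-])=O)cc[c:3]1[N:9]1CCN(CC1=O)C)[C:4](F)([F:8])[F:5]`

The bond C2-C7 is the moving part of `[c:10]1(ccc[cH:11][c:7]1-[c:2]1[n:1]c(NCCNc2ccc(c(n2)N)[N+]([O-])=O)cc[c:3]1[N:9]1CCN(CC1=O)C)[C:4](F)([F:8])[F:5]`, where it joins a pyridine ring to a benzene ring. The step is a biaryl-type turn through the plane. The lactam ring joins C3 through N9 and carries a methylated amine nitrogen opposite N9. On the carbon beside N1, an ethylene diamine chain leads to a second pyridine ring bearing amino and nitro groups. Of the four atoms beside the axis, N1 is bare, C3 bears a nitrogen substituent, C11 bears a hydrogen and C10 bears a trifluoromethyl group. OrbMol v2 (a neural network potential) yielded energies and geometries. In the flat form C3 lines up with C11, and N1 with C10. Only this passage was computed, not the one that brings C3 past C10.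

The forecaster began with the resting shape and read a strong twist at the junction, reasoning that the trifluoromethyl group could not sit near the pyridine plane and that the lactam on C3 added to the crowding. The lactam itself was pictured standing well out of that plane. The angle between the rings was placed short of a full right angle, as the open side at N1 let the aryl ring lean that way. This turn was judged the gentler passage, with the worst pairing, trifluoromethyl against lactam, avoided. Even so, the forecaster saw a pair of contacts building together: fluorine met the lone pair on N1, and H11 pushed against the substituent on C3, whose carbonyl and methylene groups were held in place by their orientation. Outward splaying of the bonds at C2 and C7, with rotation of the trifluoromethyl group, was taken to relieve part of this strain, while regained conjugation offered little in return. The whole was therefore pictured as a hindered biaryl with moderate contacts, not a locked one.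

In the calculation, the turn runs from the outset through the top to the finish. The twist of one ring against the other moves from about 70° through 2° at the top to about 60°. The guess for the twist at the start, 68°, lay about 2° too narrow. The torsion angle C3-C2-C7-C10 is 179° at the top. Where C3 passes C11, N9···H11 closes to 2.12 Å at the top, and on the edge where N1 faces C10, the closest contact at the top is N1···F5 at 2.63 Å. At the top C2-C7 stands at 1.50 Å; it is 1.49 Å at the outset and 1.49 Å at the finish. The group joined through C10-C4 turns as well: the torsion angle C7-C10-C4-F8 is -176° at the top. Barriers count from the first minimum, as gas-phase electronic energy. The turn requires a climb of 15.1 kcal/mol to the saddle point. A single starting conformer stands behind the barrier. On the barrier the forecaster said 13.0 kcal/mol, which is 2.1 kcal/mol too low. The potential approximates ωB97M-V with def2-TZVPD. Counted from the start, the final form is 4.5 kcal/mol higher, which leaves a return barrier of 10.6 kcal/mol.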